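Which bonds have to be made and broken, atom by atom, in `C/C(c1ccncc1)=[C:6]1/[CH2:1][C:9](=O)[O:4]1>>CC(c1ccncc1)=[C:6]=[O:4].O=[C:9]=[CH2:1]`?

The step drawn here, read from left to right, is a [2+2] cycloreversion of a 4-alkylidene beta-lactone to two ketenes.

Two bonds break, C1-C6 and C9-O4. No bond forms between atoms that start apart. C1-C9 rises to a double bond, and O4-C6 rises to a double bond as well.

What does the reactant hold at these atoms? `C/C(=[C:6]1/[CH2:1][C:9](=O)[O:4]1)c1ccncc1` contains a four-membered ring that runs C6, C1, C9, O4 and back to C6. C1 carries two hydrogens and stands between C6 and C9. C9 carries a carbonyl oxygen outside the ring. C6 carries an exocyclic double bond to a carbon that bears a methyl group and a pyridine ring, attached at the position opposite the ring nitrogen.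

Which two molecules result? The fragment with C6 and O4 is `CC(=[C:6]=[O:4])c1ccncc1`, a ketene with C6 as its central carbon and O4 as its oxygen; the carbon with the methyl group and the pyridine ring is its other end. The fragment with C1 and C9 is `[CH2:1]=[C:9]=O`, the parent ketene, with C9 as its central carbon, still bearing its carbonyl oxygen, and C1 as its methylene end.

The zero of every barrier is the reactant at its lowest located minimum; all barriers rest on electronic energies from B3LYP-D3(BJ)/def2-SVP; a solvent model enters by single points alone, on the geometries optimised in the gas phase. In the gas phase this step's barrier is 46.2 kcal/mol; in a conductor-like polarizable continuum model of acetonitrile it is 41.1 kcal/mol, a shift of -5.1 kcal/mol with the change of medium. Across the 55 steps counted in this class, a median shift of -4.7 kcal/mol is found, and a span of -7.1 kcal/mol to -2.9 kcal/mol for eight of ten; this step belongs to those counted and lies within that span. As for a further step of this class, to get the barrier in the conductor-like model of acetonitrile, take 4.7 kcal/mol off the one in the gas phase, plus or minus 2.4 kcal/mol, the farthest that the span runs from its median; what the margin covers is the shift's spread among the counted steps, not a model's error; more than half of the median shift is margin here (2.4 kcal/mol of 4.7 kcal/mol): the direction carries to a further step, the size much less so. For the step at hand, 46.2 kcal/mol less 4.7 kcal/mol gives 41.5 kcal/mol, while the conductor-like model of acetonitrile gives 41.1 kcal/mol, and that leaves 0.4 kcal/mol, inside the margin; with nothing taken off the gap would be 5.1 kcal/mol.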